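`C[C:7]#[N+:5][CH2-:9].c1cncc([C:4]#[CH:2])c1>>C[C:7]1=[N:5][CH2:9][C:4](c2cccnc2)=[CH:2]1`

`C[C:7]#[N+:5][CH2-:9].CS[C:4]#[CH:2]>>CS[C:4]1=[CH:2][C:7](C)=[N:5][CH2:9]1`

The pair shown is made of two reactions of a single class: each time, from left to right as drawn, a 1,3-dipolar cycloaddition of a nitrile ylide to an alkyne.

The one change: the group on C4, a 3-pyridyl ring in the 3-pyridyl member and a methylthio group in the methylthio member. Left-hand side, both members: the nitrile ylide, with a methyl group on C7, a triple bond from C7 to N5, and N5 joined to the methylene carbon C9; N5 carries the formal plus charge, C9 the formal minus charge. Beside it stands a terminal alkyne, C4 triple-bonded to C2, with a hydrogen on C2. Right-hand side: one neutral molecule, a five-membered ring. Its ring atoms run C7, N5, C9, C4, C2. New bonds: C7-C2 and C9-C4. C2-C4 is a double bond on the right, and the carbon-nitrogen bond at C7 is a double bond there too, so both triple bonds of the left-hand side are gone, and the formal charges with them. The group stands directly on C4, an atom whose bonds change: on an alkyne carbon at the left, on a ring carbon at the right. The 3-pyridyl member ties it on through a ring carbon, the methylthio member through sulfur, which bears a methyl group.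

Lower means more negative or less positive, and a lower member is named only where the two differ by more than 1.0 kcal/mol; one definition serves both members: right-hand side less left-hand side, taken between the separate, relaxed molecules of the two sides; the same structures, those optimised in the gas phase, are used in both media; only the medium changes; the reaction energies stay electronic and at B3LYP-D3(BJ)/def2-SVP.

In the gas phase, -94.5 kcal/mol is computed as the reaction energy of the 3-pyridyl member, -97.4 kcal/mol as that of the methylthio member, so that the methylthio member lies 2.9 kcal/mol lower.

For the reaction energy in a conductor-like polarizable continuum model of toluene the calculation returns -94.5 kcal/mol for the 3-pyridyl member and -97.1 kcal/mol for the methylthio member; the difference comes to 2.6 kcal/mol, and the lower value belongs to the methylthio member.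

The difference, the methylthio member's reaction energy less the 3-pyridyl member's, is what a formal exchange would cost or give: the methylthio member's reaction forwards together with the 3-pyridyl member's backwards.

The step from the gas phase to the conductor-like model of toluene changes the reaction energy of the 3-pyridyl member by 0.0 kcal/mol and that of the methylthio member by +0.3 kcal/mol; the difference between the two changes by 0.3 kcal/mol, from -2.9 kcal/mol to -2.6 kcal/mol.

In this class, where 330 pairs of 305 reactions are counted, a pair's difference changes by a median of 0.2 kcal/mol, against 0.6 kcal/mol for a reaction energy alone, both as sizes; in eight pairs out of ten the change is 0.3 kcal/mol or less; a lower member can be named in the gas phase in 193 pairs: in the conductor-like model of toluene the same member is lower in 183, the other in none, and the call is too close in 10; this pair was itself counted for the class.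

For a pair of the class that was not counted, the difference in the conductor-like model of toluene can be put equal to the one in the gas phase, a rule that is off by 0.3 kcal/mol or less eight times out of ten; the ranking is kept in 183 of 193 ranked pairs; one reaction energy alone shifts by 0.6 kcal/mol in the median, at least double the 0.2 kcal/mol of a difference; agreement between the two settings is counted; the accuracy of the continuum model is a separate matter.

This pair: a change of 0.3 kcal/mol in the difference, within the 0.3 kcal/mol that covers eight pairs in ten; the ranking is the same both times: the methylthio member lies lower in the gas phase and in the conductor-like model of toluene.

How often such an estimate holds was counted on some computed cases of the class; for further cases it may hold less often.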